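Reading off `Clc1ccc([C:4]([CH:9]=[C:7]=[O:3])=[O:6])cc1.CO[C:5]#[CH:10]>>CO[c:5]1[o:6][c:4](-c2ccc(Cl)cc2)[cH:9][c:7](=[O:3])[cH:10]1`, start with what sits at the reacting atoms. As drawn, from left to right, this step is a [4+2] cycloaddition of an alpha-oxoketene with an alkyne to a 4H-pyran-4-one.

In `[O:3]=[C:7]=[CH:9][C:4](=[O:6])c1ccc(Cl)cc1`, C7 is the middle carbon of the ketene, double-bonded to both O3 and C9. C9 bears one hydrogen and links the ketene to C4. C4 is the ketone carbon: it holds O6 by a double bond and carries a phenyl ring with a chlorine para to the point of attachment. The atoms O6, C4, C9 and C7 make up a chain of four, and its two ends are the atoms that take up the alkyne. In `[CH:10]#[C:5]OC` the triple bond runs between C5 and C10. C5 carries a methoxy group through its oxygen, and C10 carries one hydrogen. The chlorophenyl ring and the methyl of the methoxy group stand outside every bond change.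

Two bonds form. O6-C5 joins the ketone oxygen to the methoxy-bearing carbon, and C7-C10 joins the ketene carbon to the hydrogen-bearing carbon of the alkyne. Along the old chain, C4-C9 rises to a double bond, while O6-C4 and C9-C7 each drop to a single bond. C5-C10 drops to a double bond. Every atom of both reactants ends up in one molecule.

What is new in `CO[c:5]1[cH:10][c:7](=[O:3])[cH:9][c:4](-c2ccc(Cl)cc2)[o:6]1` is a six-membered ring holding one oxygen. O6 is now that ring oxygen, flanked by C4 with the chlorophenyl ring and C5 with the methoxy group, and C7 bears O3 as the ring ketone.

On geometries from B3LYP-D3(BJ)/def2-SVP throughout: electronic energies in the gas phase, with barriers from the separated molecules. Between B3LYP-D3(BJ)/def2-SVP and ωB97M-V/def2-TZVP this step's barrier moves by +6.8 kcal/mol: from 2.7 kcal/mol to 9.5 kcal/mol. The class's own record, 127 steps computed alike: a median move of +7.4 kcal/mol, eight of ten from +6.1 kcal/mol to +8.2 kcal/mol: this step lies inside that span. In eight of ten or more of these steps the class's median, added to the barrier at B3LYP-D3(BJ)/def2-SVP, gave the barrier at ωB97M-V/def2-TZVP to within 1.3 kcal/mol: on a next step of the class computed alike allow for that much. For this step the sum is 10.1 kcal/mol and the barrier at ωB97M-V/def2-TZVP 9.5 kcal/mol: 0.6 kcal/mol apart, within the allowance; with nothing added the two barriers lie 6.8 kcal/mol apart; this step is one of the 127 steps counted.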